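`c1ccc(O[C:5]([CH:2]=[C:8]=[O:4])=[O:6])cc1.CO[C:1]#[CH:9]`

A phenoxy group sits on C5, next to the reacting oxygen O6, and a methoxy group sits on C1, one of the two alkyne carbons, in `c1ccc(O[C:5]([CH:2]=[C:8]=[O:4])=[O:6])cc1.CO[C:1]#[CH:9]>>CO[c:1]1[o:6][c:5](Oc2ccccc2)[cH:2][c:8](=[O:4])[cH:9]1`. As drawn, from left to right, this step is a [4+2] cycloaddition of an alpha-oxoketene with an alkyne to a 4H-pyran-4-one.

In `[O:4]=[C:8]=[CH:2][C:5](=[O:6])Oc1ccccc1`, C5 is the carbonyl carbon of a phenyl ester, with O6 as its carbonyl oxygen. C5 is joined to C2, which bears one hydrogen, and C2 is the carbon end of the ketene unit that runs through C8 to O4. The chain of O6, C5, C2 and C8 supplies four atoms to the new ring. In `[CH:9]#[C:1]OC`, C1 and C9 are the two ends of the triple bond: C1 bears the methoxy group, and C9 is the terminal carbon with one hydrogen. This alkyne supplies the other two ring atoms. Two bonds form: O6-C1 joins the carbonyl oxygen of the ester to the methoxy-bearing alkyne carbon, and C8-C9 joins the ketene carbon to the terminal alkyne carbon. O6-C5 drops to a single bond, and C2-C8 drops to a single bond. C5-C2 rises to a double bond, and the triple bond C1-C9 becomes a double bond. As drawn, O4 is doubly bonded to C8 on both sides of the arrow. The new six-membered ring holds one oxygen, flanked by the carbon with the methoxy group and the carbon with the phenoxy group, and a carbonyl group stands opposite that oxygen. The two ring carbons beside the carbonyl group each bear one hydrogen.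

On geometries from B3LYP-D3(BJ)/def2-SVP throughout: electronic energies in the gas phase, with barriers from the separated molecules. This step's barrier reads 2.9 kcal/mol at B3LYP-D3(BJ)/def2-SVP and 9.6 kcal/mol at ωB97M-V/def2-TZVP, a move by +6.7 kcal/mol. That move has a median of +7.4 kcal/mol in its class (127 steps computed alike) and runs from +6.1 kcal/mol to +8.2 kcal/mol in eight of ten: this step lies inside that span. A next step of this class computed alike: its barrier at B3LYP-D3(BJ)/def2-SVP plus the class's median, give or take 1.3 kcal/mol, is what to expect at ωB97M-V/def2-TZVP: it held in eight of ten or more of these steps. For this step too the sum came within the allowance: 10.3 kcal/mol, 0.7 kcal/mol from its barrier at ωB97M-V/def2-TZVP; taken as it is, the barrier at B3LYP-D3(BJ)/def2-SVP misses that at ωB97M-V/def2-TZVP by 6.7 kcal/mol; this step is one of the 127 steps counted.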